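The ring of atoms in which the bonds change can be read from the step as drawn, `C1C[C:2](=[CH2:5])[C:3]1=[CH2:6].COC(=O)C[CH:9]=[O:4]>>COC(=O)C[C@@H:9]1[CH2:6][C:3]2=[C:2](CC2)[CH2:5][O:4]1`. At the saddle point it holds six atoms, C5, C2, C3, C6, C9 and O4, and the shape of the transition state is exo.

The step drawn here, read from left to right, is a hetero-Diels-Alder reaction of a diene with a heterodienophile.

Which bonds must change? C5 and C6 are two methylene ends, attached to the neighbouring atoms C2 and C3 of a four-membered ring. C9 is the aldehyde carbon and O4 its oxygen, and a methylene links C9 to the ester group. Two bonds form: C6-C9 is one new bond and C5-O4 is the other. C9-O4 drops to a single bond. C6-C3 drops to a single bond. C2-C5 drops to a single bond. C3-C2 rises to a double bond. The product therefore has a double bond between C2 and C3, inside the four-membered ring, and a new six-membered ring containing O4 shares that bond.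

How high is the saddle point, and what energy lies between the two sides? The saddle point and the minima on both sides were optimised at B3LYP-D3(BJ)/def2-SVP, and every further level here is a single point on those structures. Unless the sentence names something else, read every energy as electronic energy at B3LYP-D3(BJ)/def2-SVP in the gas phase and every barrier as measured from the separated molecules. The calculation gives this step a 16.7 kcal/mol barrier above the separated molecules, in electronic energy at B3LYP-D3(BJ)/def2-SVP in the gas phase. Between its two sides stands a -24.2 kcal/mol reaction energy between the separate, relaxed molecules of the two sides, in electronic energy at B3LYP-D3(BJ)/def2-SVP in the gas phase.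

What does B3LYP/def2-SVP give, with the basis set unchanged? The saddle point now comes out with a 24.9 kcal/mol barrier above the separated molecules, in electronic energy at B3LYP/def2-SVP//B3LYP-D3(BJ)/def2-SVP in the gas phase. The two sides are separated by a -17.0 kcal/mol reaction energy between the separate, relaxed molecules of the two sides, in electronic energy at B3LYP/def2-SVP//B3LYP-D3(BJ)/def2-SVP in the gas phase. From B3LYP-D3(BJ)/def2-SVP to B3LYP/def2-SVP//B3LYP-D3(BJ)/def2-SVP the barrier, counted from the separated molecules, rises by 8.2 kcal/mol; both barriers are in electronic energy in the gas phase.

Next comes a change of basis set: what stands at B3LYP-D3(BJ)/6-31G(d)? This single point yields a 16.2 kcal/mol barrier above the separated molecules, in electronic energy at B3LYP-D3(BJ)/6-31G(d)//B3LYP-D3(BJ)/def2-SVP in the gas phase. For the two sides it yields a -24.1 kcal/mol reaction energy between the separate, relaxed molecules of the two sides, in electronic energy at B3LYP-D3(BJ)/6-31G(d)//B3LYP-D3(BJ)/def2-SVP in the gas phase. From B3LYP-D3(BJ)/def2-SVP to B3LYP-D3(BJ)/6-31G(d)//B3LYP-D3(BJ)/def2-SVP the barrier, counted from the separated molecules, moves by 0.5 kcal/mol: the two values count as about the same; both barriers are in electronic energy in the gas phase.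

Staying with that basis set, what does M06-2X/6-31G(d) give? The computed saddle point has a 19.1 kcal/mol barrier above the separated molecules, in electronic energy at M06-2X/6-31G(d)//B3LYP-D3(BJ)/def2-SVP in the gas phase. The step as a whole has a -31.5 kcal/mol reaction energy between the separate, relaxed molecules of the two sides, in electronic energy at M06-2X/6-31G(d)//B3LYP-D3(BJ)/def2-SVP in the gas phase. From B3LYP-D3(BJ)/def2-SVP to M06-2X/6-31G(d)//B3LYP-D3(BJ)/def2-SVP the barrier, counted from the separated molecules, rises by 2.4 kcal/mol; both barriers are in electronic energy in the gas phase.

One name remains, on the basis set of the geometry's own level: what does PBE0-D3(BJ)/def2-SVP give? The single point on the saddle point comes to a 14.6 kcal/mol barrier above the separated molecules, in electronic energy at PBE0-D3(BJ)/def2-SVP//B3LYP-D3(BJ)/def2-SVP in the gas phase. Its counterpart for the two sides is a -33.1 kcal/mol reaction energy between the separate, relaxed molecules of the two sides, in electronic energy at PBE0-D3(BJ)/def2-SVP//B3LYP-D3(BJ)/def2-SVP in the gas phase. From B3LYP-D3(BJ)/def2-SVP to PBE0-D3(BJ)/def2-SVP//B3LYP-D3(BJ)/def2-SVP the barrier, counted from the separated molecules, falls by 2.1 kcal/mol; both barriers are in electronic energy in the gas phase.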